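`C[S@@:6](=[O:9])[CH2:4][CH2:2]C=O>>C[S:6][OH:9].O=C[CH:2]=[CH2:4]`

`COc1ccccc1[CH2:2][CH2:4][S@@:6](C)=[O:9]>>COc1ccccc1[CH:2]=[CH2:4].C[S:6][OH:9]`

Each of the two reactions drawn here, read from left to right, is a sulfoxide syn elimination.

A single group separates the two structures: C2 carries a formyl group in the formyl member and a 2-methoxyphenyl group in the 2-methoxyphenyl member. The rest of the drawing is common to both. Each molecule is a methyl sulfoxide: S6 bears a methyl group and the oxygen O9, and its remaining carbon neighbour is the methylene carbon C4, which is joined to C2. C2 also bears the hydrogen H2. The formyl member is an aldehyde; in the 2-methoxyphenyl member, C2 is attached to a benzene ring whose methoxy group stands on the ring carbon next to the point of attachment. In both reactions the H2-O9 bond forms, while the H2-C2 and C4-S6 bonds break. C2-C4 rises to a double bond, and S6-O9 drops to a single bond. The varied group therefore sits directly on a reacting atom, one that loses its bond to H2. Both reactions give methanesulfenic acid, in which S6 keeps its methyl group and O9 carries the former H2. The alkene product is propenal in the formyl member and a styrene with the methoxy group on its ring in the 2-methoxyphenyl member.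

The geometries come from B3LYP-D3(BJ)/def2-SVP for both levels; electronic energy and the gas phase apply to every barrier here; no lower barrier is named where the two lie within 1.0 kcal/mol; the two barriers have the same kind of zero: the reactant at its lowest located minimum. At M06-2X/def2-TZVP, the formyl member has a barrier of 20.4 kcal/mol and the 2-methoxyphenyl member one of 34.7 kcal/mol; the formyl member's is the lower by 14.3 kcal/mol. The barriers at ωB97M-V/def2-TZVP are 22.2 kcal/mol for the formyl member and 36.6 kcal/mol for the 2-methoxyphenyl member: the two lie 14.4 kcal/mol apart, and the formyl member has the lower barrier. Set against M06-2X/def2-TZVP, ωB97M-V/def2-TZVP moves the formyl member's barrier by +1.8 kcal/mol and the 2-methoxyphenyl member's by +1.9 kcal/mol; taken as the 2-methoxyphenyl member's barrier less the formyl member's, the gap is +14.3 kcal/mol at M06-2X/def2-TZVP and +14.4 kcal/mol at ωB97M-V/def2-TZVP, a move of 0.1 kcal/mol. With 72 pairs of 66 reactions of this class counted, 1.7 kcal/mol is the median size of a barrier's move and 0.1 kcal/mol that of a gap's; eight of ten gaps move by 0.4 kcal/mol or less; counted over the 55 pairs whose gap is called at M06-2X/def2-TZVP: the same order at ωB97M-V/def2-TZVP in 55, the other order in none, too close to call in none; the count takes in this pair too. Should a further pair of this class come up, what the gap is at M06-2X/def2-TZVP serves as the estimate at ωB97M-V/def2-TZVP, and eight of ten stay within 0.4 kcal/mol of that; against a gap's 0.1 kcal/mol, a barrier's own median move is 1.7 kcal/mol: twice as much or more; how true either level is lies outside these numbers. This pair's gap moves by 0.1 kcal/mol, within the allowance of 0.4 kcal/mol; the pair's order holds: the formyl member has the lower barrier at M06-2X/def2-TZVP and at ωB97M-V/def2-TZVP.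

How often such an estimate holds was counted on some computed cases of the class; for further cases it may hold less often.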